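Which way round can these two molecules join, and what barrier does each way have?

Let us begin with what the drawings show. One molecule is `C[CH:3]=[N+:9]=[N-:8]`. C3 carries a methyl group and a hydrogen, and it is bonded to N9, which in turn is bonded to the end nitrogen N8. The other molecule is `CN(C)C(=O)[CH:4]=[C:5](C)C`. C4 carries the dimethylamide group and a hydrogen, while its double-bond neighbour C5 carries two methyl groups.

Two new bonds must form, one from each end of the chain C3, N9, N8 to an alkene carbon, and they close a ring of five atoms. That leaves two ways round, and each way round can be drawn with two arrangements at the ring carbons. Path 3 joins C3 to C4 and N8 to C5, and it ends at `C[C@H:3]1[N:9]=[N:8][C:5](C)(C)[C@H:4]1C(=O)N(C)C`. Path 1 joins C3 to C5 and N8 to C4, and it ends at `C[C@@H:3]1[N:9]=[N:8][C@@H:4](C(=O)N(C)C)[C:5]1(C)C`. Path 2 makes the same bonds as path 1 and ends at `C[C@@H:3]1[N:9]=[N:8][C@H:4](C(=O)N(C)C)[C:5]1(C)C`, which differs from the product of path 1 in the configuration at C4. Path 4 makes the same bonds as path 3 and ends at `C[C@H:3]1[N:9]=[N:8][C:5](C)(C)[C@@H:4]1C(=O)N(C)C`, again with a different configuration at C4. In each product C4-C5 and C3-N9 drop to single bonds.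

Before any energy, consider what one would expect from the structures alone. The forecaster reasoned that C3 would be the nucleophilic end of the chain and N8 the weaker partner. It thought that the amide group would draw electron density away from C4 and leave C5 as the electrophilic end. The forecaster expected that the best match would join C3 to C5 and N8 to C4. It argued that paths 3 and 4 would fight the polarization of both partners, and it judged that this mismatch would cost more than it would save at the new carbon-carbon bond. Paths 1 and 2 should therefore have the lower barriers. Within paths 1 and 2, the forecaster reasoned that the methyl group on C3 would gain an attractive contact with the carbonyl on path 2, and that path 2 should sit below path 1. Within paths 3 and 4, the forecaster expected that the methyl group on C3 and the amide on C4 would repel each other on path 3, and that path 4 would keep them apart and should lie below path 3.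

Energies are given in electronic energy at ωB97M-V/def2-TZVP//B3LYP-D3(BJ)/def2-SVP in the gas phase and a barrier is counted from the separated molecules, unless something else is named. Turning to the four barriers: the blind forecast that the barriers would rise in the order path 2, path 1, path 4 and path 3 stays open: the calculation does not settle it: in rising order of the barrier in electronic energy above the separated molecules at ωB97M-V/def2-TZVP//B3LYP-D3(BJ)/def2-SVP in the gas phase: path 2, 12.0 kcal/mol, and path 1, 12.3 kcal/mol, and path 4, 12.6 kcal/mol, and path 3, 12.7 kcal/mol, about the same. Across the four paths the calculation has a range of 0.7 kcal/mol between the lowest and the highest value of the barrier in electronic energy above the separated molecules at ωB97M-V/def2-TZVP//B3LYP-D3(BJ)/def2-SVP in the gas phase in the series.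

Paths 1 and 2 share the bonds C3-C5 and N8-C4. The barrier in electronic energy above the separated molecules at ωB97M-V/def2-TZVP//B3LYP-D3(BJ)/def2-SVP in the gas phase of path 1 and that of path 2 lie 0.3 kcal/mol apart, which counts as about the same. Path 2 and path 1 lie too close to name a winner.

Now look at the saddle points themselves. For this part, by bond order is meant the Wiberg bond order in the IAO basis, by charge the IAO charge, at B3LYP-D3(BJ)/def2-SVP. Take the two new bonds at each saddle point, path by path. The optimised structures have 2.31 Å for C3-C4 and 2.14 Å for N8-C5 at the transition state of path 3, and 2.15 Å for C3-C5 and 2.43 Å for N8-C4 at the transition state of path 1. Next stand 2.17 Å for C3-C5 and 2.39 Å for N8-C4 at the transition state of path 2, and 2.27 Å for C3-C4 and 2.20 Å for N8-C5 at the transition state of path 4. At the transition state of path 4, N8-C5 and C3-C4 are about equally far along. The transition state is early in all four paths.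

How is charge spread over the alkene carbons at these points? The calculation places a charge of -0.24 e on C4 at the transition state of path 3 and a charge of 0.06 e on C5. For a saddle point with the C3-C5 bond, it places a charge of -0.26 e on C4 at the transition state of path 1 and a charge of 0.06 e on C5.

Last, look past the saddle points to the two sides of each reaction: in rising order of the reaction energy in electronic energy between the separate, relaxed molecules of the two sides at ωB97M-V/def2-TZVP//B3LYP-D3(BJ)/def2-SVP in the gas phase: path 4, -42.5 kcal/mol; path 3, -39.2 kcal/mol; path 1, -37.1 kcal/mol, and path 2, -36.8 kcal/mol, about the same.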